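`CC(=O)OC[C:1]1=[CH:6][CH:5]=[CH:3][S:9][C:8]1(C)C`

The ring as drawn has six atoms: S9, C3, C5, C6, C1 and C8. C8 is the saturated ring carbon. It carries two methyl groups and is bonded to S9 on one side and C1 on the other. C1 carries a methylene group, and that methylene bears the ester group. S9 has C3 as its other ring neighbour, and C3 carries a hydrogen and no substituent.

What does the step do to these atoms? The reaction as drawn is `CC(=O)OC[C:1]1=[CH:6][CH:5]=[CH:3][S:9][C:8]1(C)C>>CC(=O)OC[C:1](/[CH:6]=[CH:5]\[CH:3]=[S:9])=[C:8](C)C`.

As drawn, from left to right, this step is a six-electron ring opening of a 2H-thiopyran, in which the bond from sulfur to the saturated ring carbon breaks, to an open-chain thiocarbonyl compound with a cis middle double bond.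

Which bonds change in the drawing? S9-C8 breaks. C8-C1 rises to a double bond, C6-C5 rises to a double bond, and S9-C3 rises to a double bond. C1-C6 drops to a single bond, and C5-C3 drops to a single bond.

What should the structures alone lead one to expect? The forecaster reasoned that the two methyl groups would stabilise the new alkene at C8 and lower both the barrier and the reaction energy. The forecaster thought the ester group too remote from the breaking bond to matter electronically. Against this, the forecaster reasoned that the new carbon-sulfur double bond would be a weak pi bond compared with the sigma bond given up. The forecaster also supposed, mistakenly, that the open chain would lose the conjugation of the ring; as drawn, the chain is conjugated all the way from C8 to S9. The forecaster expected the open form to lie clearly above the ring. The transition state was thought to lie somewhat above the product, with a stretched carbon-sulfur bond to be reached.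

How high is the saddle point? Here the level is ωB97M-V/def2-TZVP//B3LYP-D3(BJ)/def2-SVP in the gas phase, energies are told in electronic energy and a barrier is measured from the reactant at its lowest located minimum, save where something else is named. The climb comes out as a barrier of 30.7 kcal/mol above the reactant at its lowest located minimum, in electronic energy at ωB97M-V/def2-TZVP//B3LYP-D3(BJ)/def2-SVP in the gas phase. The blind forecast of 31.0 kcal/mol for the barrier in electronic energy above the reactant at its lowest located minimum at ωB97M-V/def2-TZVP//B3LYP-D3(BJ)/def2-SVP in the gas phase was 0.3 kcal/mol too high, which counts as a hit.

What happens to that figure as the kind of energy changes? The calculation next brings a barrier of 29.5 kcal/mol above the reactant at its lowest located minimum, in electronic energy with zero-point energy at ωB97M-V/def2-TZVP//B3LYP-D3(BJ)/def2-SVP in the gas phase. Beside it stands a barrier of 29.5 kcal/mol above the reactant at its lowest located minimum, in enthalpy at ωB97M-V/def2-TZVP//B3LYP-D3(BJ)/def2-SVP in the gas phase. Then comes a barrier of 29.7 kcal/mol above the reactant at its lowest located minimum, in free energy (harmonic, 1 atm) at ωB97M-V/def2-TZVP//B3LYP-D3(BJ)/def2-SVP in the gas phase. The treatment of the low modes brings a barrier of 29.4 kcal/mol above the reactant at its lowest located minimum, in free energy (low modes after Grimme, 1 atm) at ωB97M-V/def2-TZVP//B3LYP-D3(BJ)/def2-SVP in the gas phase.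

One choice remains. The standard state of a free energy for dissolved species is the reference concentration at which each species is counted. On that footing the step has a barrier of 29.7 kcal/mol above the reactant at its lowest located minimum, in free energy (harmonic, 1 M) at ωB97M-V/def2-TZVP//B3LYP-D3(BJ)/def2-SVP in the gas phase. The low-mode treatment on that footing gives a barrier of 29.4 kcal/mol above the reactant at its lowest located minimum, in free energy (low modes after Grimme, 1 M) at ωB97M-V/def2-TZVP//B3LYP-D3(BJ)/def2-SVP in the gas phase.

Where does the step lead? The path shows a 19.0 kcal/mol reaction energy between the minima at the two ends of the path, in electronic energy at B3LYP-D3(BJ)/def2-SVP in the gas phase. It also shows a 24.7 kcal/mol reaction energy between the minima at the two ends of the path, in electronic energy at ωB97M-V/def2-TZVP//B3LYP-D3(BJ)/def2-SVP in the gas phase. The step carries a 19.5 kcal/mol reaction energy between the reactant and the product, each at its lowest located minimum, in electronic energy at ωB97M-V/def2-TZVP//B3LYP-D3(BJ)/def2-SVP in the gas phase. The blind forecast of 12.0 kcal/mol for the reaction energy in electronic energy between the reactant and the product, each at its lowest located minimum at ωB97M-V/def2-TZVP//B3LYP-D3(BJ)/def2-SVP in the gas phase was 7.5 kcal/mol too low.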